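Straight from the drawing, `c1ccc(-[n:4]2[n:9][n:1][c:6](-c3cccnc3)[n:2]2)cc1>>c1ccc([N-:4][N+:2]#[C:6]c2cccnc2)cc1.[N:9]#[N:1]` puts a phenyl group on N4 and a pyridine ring on C6. As drawn, from left to right, this step is a loss of dinitrogen from a 2,5-disubstituted tetrazole to a nitrile imine.

The reactant is a five-membered ring of four nitrogens and one carbon, with a substituent on one nitrogen and another on the carbon. Going round the ring from the phenyl-bearing nitrogen, the order is N4, N9, N1, C6, N2, and back to N4. So N4 and C6 are separated by N2 alone on one side and by the pair N9 and N1 on the other. N2, N9 and N1 carry no substituent. The phenyl group is joined to N4 through one of its ring carbons. The pyridine ring is joined to C6 through a carbon with one ring carbon between it and the pyridine nitrogen, and that nitrogen stands apart from the reacting atoms.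

Two bonds break: C6-N1 and N4-N9. These are the two ring bonds that tie the pair N9 and N1 to the rest of the ring, so the ring opens and the pair leaves as dinitrogen, each of its atoms bound only to the other, with N9-N1 drawn as a triple bond. The other product is an open chain running through N4, N2 and C6. C6-N2 is drawn there as a triple bond, N2 bears a positive formal charge, and N4 bears a negative formal charge and keeps its phenyl group, while C6 keeps its pyridine ring.

Barriers from the reactant at its lowest located minimum, in electronic energy, in the gas phase, on geometries optimised at B3LYP-D3(BJ)/def2-SVP. Between M06-2X/def2-TZVP and ωB97M-V/def2-TZVP this step's barrier moves by +1.9 kcal/mol: from 46.0 kcal/mol to 47.9 kcal/mol. For that change the class's median is +1.3 kcal/mol over 171 steps computed alike; eight of ten lie between +0.7 kcal/mol and +1.8 kcal/mol; this step lies over the upper end of that span. What to allow for on a next step of this class computed alike: 0.6 kcal/mol around the barrier at M06-2X/def2-TZVP with the class's median added, as in eight of ten or more of these steps. On this step itself 46.0 kcal/mol with the median added gives 47.3 kcal/mol, 0.6 kcal/mol from the 47.9 kcal/mol at ωB97M-V/def2-TZVP: within that allowance; the allowance is the longer of the span's two sides, so a step beyond the span's nearer end can still lie within the allowance; taken as it is, the barrier at M06-2X/def2-TZVP misses that at ωB97M-V/def2-TZVP by 1.9 kcal/mol; this step is one of the 171 steps counted.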